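On seeing `c1ccc(CC[C@H]2CCC[C@@H](c3ccccc3)[N:1]2CCC[CH2:4][Br:5])cc1>>[Br-:5].c1ccc(CC[C@H]2CCC[C@@H](c3ccccc3)[N+:1]23CCC[CH2:4]3)cc1`, the forecaster reasoned that a neutral reactant would give a cation and an anion in the gas phase. What happens here is a displacement of bromide by an amine of the same chain, which closes a ring. The reactant holds one six-membered ring with a nitrogen in it, and the two ring carbons beside that nitrogen bear a phenyl group and a phenylethyl group. A four-carbon arm on the nitrogen carries the bromine at its far end. The product has a five-membered ring and a six-membered ring that share the nitrogen, which bears a formal positive charge, and bromide is the anion. Two bonds change: C4-N1 forms and Br5-C4 breaks.

The forecaster reasoned that nothing in the gas phase would stabilise the growing charge. It expected a strongly polarised transition state. Br5-C4 should be well stretched beyond its normal length there, and C4-N1 should be fairly short. The forecaster judged that the attraction between the departing bromide and the cation would keep the barrier below the cost of complete charge separation. It thought the nitrogen a good nucleophile and bromide a good leaving group. The forecaster argued that the two substituted carbons beside the nitrogen would make quaternisation harder, because the arm would have to swing into place against those substituents. It reasoned that this and the gas phase would both raise the barrier.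

How high is the step, and how far apart do the reacting atoms lie at the saddle point? Both geometries and energies were computed with OrbMol v2, a neural network potential. Gas-phase electronic energy is meant, measured from the minimum on the reactant side. The height comes out as a barrier of 28.9 kcal/mol. The blind forecast of 24.0 kcal/mol for the barrier ended up 4.9 kcal/mol too low. The overall balance of the step is a reaction energy of 8.1 kcal/mol, between the path's two minima, where the products lie together as an ion pair. The path was followed from one starting conformer.

The geometry of the saddle point comes next. GFN2-xTB gave the bond orders, of Wiberg's kind. In that structure the calculation assigns a bond order of 0.34 for C4-N1 at the saddle point and a bond order of 0.52 for Br5-C4. The lengths follow, beginning with the carbon-bromine bond. It has Br5-C4 at 1.95 Å at the path's reactant end and Br5-C4 at 2.53 Å at the saddle point. The forecast of 2.55 Å for Br5-C4 came out 0.02 Å too long. The carbon-nitrogen bond shows a C4-N1 separation of 1.53 Å at the product end and C4-N1 at 2.04 Å in the transition structure. As for that forming bond, the forecast of 2.10 Å for C4-N1 came out 0.06 Å too long. The potential was fitted to ωB97M-V/def2-TZVPD. The reaction energy is uphill only because nothing solvates the ions in the gas phase: in a polar solvent such a ring closure runs downhill, to the ammonium salt.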